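`C[B:9](C)[CH2:8][C:7](c1cccc(F)c1)=[O:1]`

B9-O1 has to be made and B9-C8 has to be broken in this reaction: `C[B:9](C)[CH2:8][C:7](c1cccc(F)c1)=[O:1]>>C[B:9](C)[O:1][C:7](c1cccc(F)c1)=[CH2:8]`. As drawn, from left to right, this step is a 1,3-shift of boron from carbon to oxygen in an alpha-boryl ketone.

On the left sits `C[B:9](C)[CH2:8][C:7](=[O:1])c1cccc(F)c1`, a ketone. Its carbonyl carbon C7 is double-bonded to O1 and singly bonded to two carbons: the methylene carbon C8 and a carbon of a benzene ring. That ring carries one fluorine, meta to the position bearing C7. C8 has two hydrogens and is joined to B9. B9 has three single bonds, one to C8 and one to each of two methyl groups. The atoms B9, C8, C7 and O1 make an open chain, with boron at one end and oxygen at the other.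

On the right sits `[CH2:8]=[C:7]([O:1][B:9](C)C)c1cccc(F)c1`, a boron enolate. O1 is the bridge here, joined by single bonds to B9 and C7. The new bond is B9-O1, and B9-C8 is lost. C8-C7 rises to a double bond. C7-O1 drops to a single bond. C8 is now a terminal methylene carbon, with C7 as its one partner apart from its hydrogens. Neither molecule carries a formal charge, and the two are isomers.

By reaction energy is meant the difference between the reactant and the product, each at its lowest located minimum; the two levels differ in how the energy is computed, not in the structures: the geometries are those of B3LYP-D3(BJ)/def2-SVP; the comparison is of electronic energies in the gas phase. At M06-2X/def2-TZVP this step's reaction energy is -18.7 kcal/mol; at ωB97M-V/def2-TZVP it is -16.0 kcal/mol: the reaction energy shifts by +2.7 kcal/mol. Among the 68 steps counted for this class, the median shift is +2.8 kcal/mol and eight of ten fall between +2.5 kcal/mol and +3.6 kcal/mol; among those counted, this step lies inside that span. As to a further step of the class, the class's rule gives that step's reaction energy at ωB97M-V/def2-TZVP as the one at M06-2X/def2-TZVP plus 2.8 kcal/mol, allowing 0.8 kcal/mol, as far as that span reaches from the median; that margin is on the change of level alone. This step by the rule: -18.7 kcal/mol plus 2.8 kcal/mol comes to -15.9 kcal/mol, where ωB97M-V/def2-TZVP gives -16.0 kcal/mol, a gap of 0.1 kcal/mol, inside the margin.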